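In `C/[N:2]=[CH:9]/[CH-:1][N+:5]#[C:3]c1ccccc1F>>C[n:2]1[cH:9][cH:1][n:5][c:3]1-c1ccccc1F`, a methyl group sits on N2, and a fluorophenyl group, with its fluorine on the ring carbon next to the point of attachment, sits on C3. The step drawn here, read from left to right, is a ring closure of a C-imidoyl nitrile ylide to an imidazole. The reactant is an open chain with two formal charges: C1 bears the negative charge and one hydrogen, and N5 bears the positive charge. Along this chain, N2 is doubly bonded to C9, C9 carries one hydrogen and is singly bonded to C1, C1 is singly bonded to N5, and N5 is triply bonded to C3. The product is an imidazole with no formal charges, a five-membered ring of three carbons and two nitrogens. The one new bond is N2-C3, which closes the ring, and the step breaks no bond. In a Kekulé drawing of the product, C9-N2 drops to a single bond and C1-C9 rises to a double bond. The C3-N5 link is a double bond in that drawing. On the product side, C3 stands between N2 and N5.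

A reaction energy is the difference between the reactant and the product, each at its lowest located minimum; one set of geometries, optimised at B3LYP-D3(BJ)/def2-SVP, serves both levels; electronic energies in the gas phase are used throughout. From B3LYP-D3(BJ)/def2-SVP to B3LYP-D3(BJ)/def2-TZVP this step's reaction energy goes from -59.2 kcal/mol to -55.5 kcal/mol; that is a shift of +3.7 kcal/mol. For this class (77 counted steps), the shift has a median of +2.9 kcal/mol, eight of ten from +2.5 kcal/mol to +3.7 kcal/mol; this step, one of those counted, lies at the upper end of that span. For a further step of this class, add 2.9 kcal/mol to its reaction energy at B3LYP-D3(BJ)/def2-SVP to estimate the one at B3LYP-D3(BJ)/def2-TZVP, give or take 0.8 kcal/mol, as far as that span reaches from the median; that margin is on the change of level alone. On this step: -59.2 kcal/mol plus 2.9 kcal/mol gives -56.3 kcal/mol; at B3LYP-D3(BJ)/def2-TZVP the calculation gives -55.5 kcal/mol; the two values lie 0.8 kcal/mol apart, inside the margin; taken over unchanged, the value at B3LYP-D3(BJ)/def2-SVP would lie 3.7 kcal/mol from the one at B3LYP-D3(BJ)/def2-TZVP. With the geometries unchanged, a better level, ωB97M-V/def2-TZVP, gives this step a reaction energy of -66.4 kcal/mol.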